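How far along its path does the saddle point of this step lie, and where does that place the step among the others of its class?

At the reactant end of the path, before any bond has started to change, there is one open-chain cation. The reaction from that end to the other is `[OH+]=C([CH:3]=[CH2:7])/[C:9](C(F)(F)F)=[CH:2]/Cl>>OC1=[C:9](C(F)(F)F)[C@H:2](Cl)[CH2:7][CH+:3]1`. The step drawn here, read from left to right, is a Nazarov cyclisation.

The reactant is `[OH+]=C([CH:3]=[CH2:7])/[C:9](C(F)(F)F)=[CH:2]/Cl`. Its centre is a carbon that carries no label, double-bonded to an oxygen, and that oxygen holds one hydrogen and the formal positive charge. Two arms leave this central carbon. In the first arm, C3 is attached to the central carbon and is double-bonded to C7. C3 bears one hydrogen, and C7 is a methylene end with two hydrogens and no other group. In the second arm, C9 is attached to the central carbon and is double-bonded to C2. C9 bears the trifluoromethyl group, and C2 bears a chlorine and one hydrogen. The two outer ends of the arms are therefore C7 and C2, and in the reactant they are not bonded to each other.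

One new bond forms in this step: C7-C2. No bond breaks. C7-C3 drops to a single bond. C9-C2 drops to a single bond as well.

The product is `OC1=[C:9](C(F)(F)F)[C@H:2](Cl)[CH2:7][CH+:3]1`. The new bond closes a five-membered ring, made up of the central carbon, C9, C2, C7 and C3. As drawn, the central carbon now carries a hydroxyl group, its bond to oxygen is single, and its double bond goes to C9, which keeps the trifluoromethyl group. C2 keeps its chlorine and its hydrogen, and it is drawn with a defined configuration. C7 is a methylene group of the ring, now bonded to both C2 and C3. C3 keeps its one hydrogen and holds the formal positive charge, which in the reactant was drawn on oxygen.

At B3LYP-D3(BJ)/def2-SVP in the gas phase: electronic energies, counted from the minimum at the reactant end of the path; a bond's progress is the share made of its change in Wiberg bond order between the path's two ends. 18.9 kcal/mol up to the saddle point, +4.6 kcal/mol from end to end of the path. The saddle point has C7-C2 at 2.01 Å (bond order 0.48). 48%: so far the forming bond has come at the saddle point; over 48 steps of the class, computed alike, the median is 43%, and the middle eight tenths run from 32% to 51%: this step lies inside that span. These steps split at their median reaction energy, -4.2 kcal/mol: the half with the lower reaction energies has its saddle points at a median of 36%, the other half at 48%: in this class the bonds have come less far at the saddle points of the steps with the lower reaction energies; this step is of the half with the higher reaction energies. Three classes, computed alike and ordered by their median reaction energies, each with that median and, behind it, the median of how far the bonds have come at its saddle points: 78 steps of the kind a Diels-Alder reaction with an alkyne as the dienophile: -54.9 kcal/mol, 29%; 167 steps of the kind a loss of carbon dioxide from a beta-lactone ([2+2] cycloreversion to an alkene): -14.9 kcal/mol, 59%; this step's own class, 48 steps: -4.2 kcal/mol, 43%. A next step of this step's class has 11 points to allow for around the class's median: eight of ten or more of its steps keep within that; less far the lower that next step's reaction energy.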